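Which atoms does the step `C[C:2]#[N+:8][CH2-:9].COc1cccc([C:7]#[C:1]C)c1>>COc1cccc([C:7]2=[C:1](C)[CH2:9][N:8]=[C:2]2C)c1` join, and where does this step stand in its class?

As drawn, from left to right, this step is a 1,3-dipolar cycloaddition of a nitrile ylide to an alkyne.

In the ylide `C[C:2]#[N+:8][CH2-:9]`, C2 carries a methyl group and is triple-bonded to N8, which bears the formal positive charge; N8 also holds C9, a methylene end with the formal negative charge. In the alkyne `COc1cccc([C:7]#[C:1]C)c1`, C7 carries a phenyl ring with a methoxy group meta to the alkyne, and C1 carries a methyl group; C7-C1 is the triple bond between these two carbons.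

Two bonds form. C2-C7 is a new bond from the methyl-bearing carbon of the ylide to the aryl-bearing carbon of the alkyne, and C9-C1 is a new bond from the methylene end to the methyl-bearing carbon of the alkyne. No drawn bond breaks.

The product `COc1cccc([C:7]2=[C:1](C)[CH2:9][N:8]=[C:2]2C)c1` is a neutral molecule with a five-membered ring that holds one nitrogen. Its ring runs through C7, C1, C9, N8 and C2. C7-C1 stands there as a double bond in place of the triple bond, and N8 has a double bond to C2 and carries no formal charge. C9, also without formal charge, is a methylene group between N8 and C1. C2 has three neighbours on the product side: its methyl carbon, N8 and C7. C7 has three as well: the aryl carbon, C1 and C2.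

A reaction energy is the difference between the separate, relaxed molecules of the two sides; the comparison is of electronic energies in the gas phase; only the level of the energy changes: the geometries are those of B3LYP-D3(BJ)/def2-SVP. At B3LYP/def2-SVP this step's reaction energy is -80.5 kcal/mol; at B3LYP-D3(BJ)/def2-SVP it is -90.0 kcal/mol, a shift of -9.5 kcal/mol. Over 296 counted steps of this class, the median shift is -7.3 kcal/mol and eight of ten fall between -9.4 kcal/mol and -5.8 kcal/mol; this step, one of those counted, lies under that span. For a further step of this class, its reaction energy at B3LYP/def2-SVP less 7.3 kcal/mol stands for the one at B3LYP-D3(BJ)/def2-SVP, allowing 2.1 kcal/mol, that span's farthest reach from its median; the margin tells how well the one level can stand in for the other in this class, not how accurate either is. Worked on this step, -80.5 kcal/mol less 7.3 kcal/mol makes -87.8 kcal/mol, against -90.0 kcal/mol at B3LYP-D3(BJ)/def2-SVP, a gap of 2.2 kcal/mol, outside the margin.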